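Start with the groups around the reacting atoms in this reaction: `COC(=O)C[C@@:5]1([Cl:4])[N:6]=[N:1]1>>COC(=O)C[C:5][Cl:4].[N:6]#[N:1]`. The step drawn here, read from left to right, is a loss of dinitrogen from a diazirine to a carbene.

What sits on C5? You find a chlorine, Cl4, bound directly to it, and a methylene carbon. That methylene carbon carries the ester group, a carbonyl carbon with a methoxy group on it, so the ester group stands one carbon away from C5 and touches the ring at no point. What else does the reactant `COC(=O)CC1(Cl)N=N1` hold? It holds a ring, and you can count that ring off the drawing. How many atoms are in it? Three: one carbon and two nitrogens, joined by two carbon-nitrogen single bonds and one nitrogen-nitrogen double bond.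

Now put the labels on that ring. The carbon is C5 and the nitrogens are N6 and N1, which makes C5-N6 and C5-N1 the two single bonds and N6-N1 the double bond. C5 has four neighbours as drawn: N6, N1, Cl4 and the methylene carbon. Neither nitrogen bears a substituent outside the ring, and no atom in the drawing carries a formal charge.

Which bonds change? Two bonds break, C5-N6 and C5-N1, and the drawing has no newly formed bond between atoms that were apart. N6-N1 rises to a triple bond. The methoxy group, the carbonyl and the methylene carbon stay as drawn.

What do you have on the right of the arrow? The ring is gone and one molecule has become two. N6 and N1 leave as `N#N`, bound to each other alone. The other molecule is `COC(=O)C[C:5][Cl:4]`, in which C5 now bears two groups: Cl4 and the methylene carbon.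

B3LYP-D3(BJ)/def2-SVP for energies, geometries and harmonic frequencies alike, an ideal gas at 298.15 K and 1 atm; in this class one molecule passes through the saddle point, and barriers count from the reactant at its lowest located minimum. Added here are the changes in zero-point energy and thermal enthalpy and the entropy term, which is minus the temperature times the change in entropy. 35.0 kcal/mol in electronic energy, 32.5 kcal/mol in free energy: a correction of -2.5 kcal/mol. One molecule keeps its translation and nearly all its rotation: the entropy term alone comes to -0.5 kcal/mol. Over 53 counted reactions of the class: a median of -2.1 kcal/mol, -2.8 kcal/mol to -1.3 kcal/mol for four in five; here it lies inside that range. Among these reactions a correction of -2.1 kcal/mol brought the electronic barrier to the one in free energy, within a margin of 0.8 kcal/mol, in at least four cases in five. Here: 35.0 kcal/mol less 2.1 kcal/mol leaves 32.9 kcal/mol, against 32.5 kcal/mol computed: 0.4 kcal/mol apart, inside the margin.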